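`CC(=O)OC[C:8](COC(C)=O)=[CH:7][CH2:6][N:5]=[N+:4]=[N-:2]>>CC(=O)OC[C:8](COC(C)=O)([CH:7]=[CH2:6])[N:2]=[N+:4]=[N-:5]`

`N#C[C:8](C#N)=[CH:7][CH2:6][N:5]=[N+:4]=[N-:2]>>N#C[C:8](C#N)([CH:7]=[CH2:6])[N:2]=[N+:4]=[N-:5]`

Each of the two reactions drawn here, read from left to right, is a [3,3]-sigmatropic shift of an allylic azide (Winstein rearrangement).

One swap separates the two drawings: the group on C8. The acetoxymethyl member has two acetoxymethyl groups on C8, each a methylene bonded directly to C8 and carrying an acetate ester through oxygen. The cyano member has two cyano groups there, each bonded to C8 through its carbon.

The rest of the reactant is shared. C6 is a methylene carrying the azide, and C7 has one hydrogen and a double bond to C8. The azide chain runs N5, N4, N2, with N5 attached to C6 and N2 as the free end.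

The bond changes are the same for both members. N2-C8 forms and N5-C6 breaks. C6-C7 rises to a double bond, and C7-C8 drops to a single bond. Note the position of the swap: the varied group sits directly on C8, an atom that gains a bond in this step, and C7 lies next to it.

In each product, C8 is a saturated carbon with four substituents: the azide through N2, a vinyl group built from C7 and C6, and the two groups of that member. C6 is now the terminal methylene of the vinyl group, and N5 is the free end of the azide.

The geometries come from the gas phase for both media; which barrier is the lower is said only for gaps over 1.0 kcal/mol; both members' barriers are counted from the reactant at its lowest located minimum; the numbers compared are electronic energies at B3LYP-D3(BJ)/def2-SVP.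

In the gas phase the calculation gives 24.0 kcal/mol for the acetoxymethyl member and 32.3 kcal/mol for the cyano member: the two lie 8.3 kcal/mol apart, and the acetoxymethyl member has the lower barrier.

In a conductor-like polarizable continuum model of acetonitrile the barrier is 23.9 kcal/mol for the acetoxymethyl member and 33.5 kcal/mol for the cyano member; the acetoxymethyl member's is the lower by 9.6 kcal/mol.

From the gas phase to the conductor-like model of acetonitrile the acetoxymethyl member's barrier moves by -0.1 kcal/mol and the cyano member's by +1.2 kcal/mol; the gap, the cyano member's barrier less the acetoxymethyl member's, goes from +8.3 kcal/mol to +9.6 kcal/mol: a move of 1.3 kcal/mol.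

Among 106 counted pairs that 82 reactions of the class form, the same change of medium moves a barrier by 1.6 kcal/mol in the median and a pair's gap by 1.3 kcal/mol, sizes without sign; eight of ten gaps move by 1.9 kcal/mol or less; the order that is called in the gas phase, in 92 pairs, stands in the conductor-like model of acetonitrile in 88, is turned round in none and is too close to call in 4; this pair is one of those counted.

Turning to a further pair of the class, take the gap in the gas phase as the estimate of the gap in the conductor-like model of acetonitrile, usually to within 1.9 kcal/mol; a single barrier moves further, though by less than twice as much: 1.6 kcal/mol in the median against 1.3 kcal/mol; these numbers are on the change of medium alone, not on how true the continuum model is.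

This pair's own move of the gap, 1.3 kcal/mol, lies within the 1.9 kcal/mol that covers eight cases of ten; the pair's order holds: the acetoxymethyl member has the lower barrier in the gas phase and in the conductor-like model of acetonitrile.

How often such an estimate holds was counted on some computed cases of the class; for further cases it may hold less often.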